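`C[N:5]([CH2:9][CH:2]=[CH2:1])[C:3](c1ccccn1)=[CH2:4]>>C/[N:5]=[C:3](/c1ccccn1)[CH2:4][CH2:1][CH:2]=[CH2:9]`

`CCO[C:3]([N:5](C)[CH2:9][CH:2]=[CH2:1])=[CH2:4]>>CCO/[C:3](=[N:5]/C)[CH2:4][CH2:1][CH:2]=[CH2:9]`

Taken from left to right as drawn, the one reaction is a Claisen-type [3,3]-sigmatropic rearrangement of an allyl vinyl or allyl aryl ether, sulfide or amine and so is the other.

The same six labelled atoms change their bonds in the 2-pyridyl member and in the ethoxy member. Each left-hand side is a tertiary amine. Its nitrogen N5 carries a methyl group, an allyl chain running C9, C2, C1 with the double bond between C2 and C1, and a vinyl unit in which C3 is double-bonded to the methylene end C4. Each right-hand side is an open-chain imine. There N5 is double-bonded to C3, and a chain runs from C3 through C4 and C1 to C2, ending in a double bond between C2 and C9.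

The right-hand side has a new carbon-carbon bond, C4-C1, and the N5-C9 bond is gone. C3-N5 rises to a double bond, and so does C9-C2. C4-C3 drops to a single bond, and so does C2-C1.

One group is changed. The 2-pyridyl member has a pyridine ring, bound by the ring carbon next to the ring nitrogen. The ethoxy member has an ethoxy group, bound by its oxygen. On both sides of both reactions that group stands on C3, directly on an atom whose bonds change.

Gas phase and electronic energy are common to the four reaction energies; lower means further towards the negative; at 1.0 kcal/mol or less apart, two reaction energies are too close to call; a reaction energy is, for both members, the difference between the reactant and the product, each at its lowest located minimum, left-hand side subtracted from right-hand side; the four numbers rest on the structures optimised at B3LYP-D3(BJ)/def2-SVP.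

For the reaction energy at B3LYP-D3(BJ)/def2-SVP the calculation returns -9.7 kcal/mol for the 2-pyridyl member and -13.8 kcal/mol for the ethoxy member: the ethoxy member is lower in reaction energy by 4.1 kcal/mol.

At ωB97M-V/def2-TZVP the reaction energy of the 2-pyridyl member is -10.2 kcal/mol and that of the ethoxy member -15.1 kcal/mol: the ethoxy member is lower in reaction energy by 4.9 kcal/mol.

On paper, the ethoxy member's reaction forwards and the 2-pyridyl member's backwards add up to an exchange, whose energy is the ethoxy member's reaction energy less the 2-pyridyl member's.

From B3LYP-D3(BJ)/def2-SVP to ωB97M-V/def2-TZVP, -0.5 kcal/mol is the shift of the 2-pyridyl member's reaction energy and -1.3 kcal/mol that of the ethoxy member's; the difference between the two changes by 0.8 kcal/mol, from -4.1 kcal/mol to -4.9 kcal/mol.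

For this class the count runs over 1,459 pairs, which draw on 1,490 reactions: the median shift of a reaction energy is 1.1 kcal/mol in size, the median change of a difference 0.7 kcal/mol; eight in ten differences change by 1.5 kcal/mol or less; of 1,071 pairs with a lower member at B3LYP-D3(BJ)/def2-SVP, that member is still the lower at ωB97M-V/def2-TZVP in 929, the other one in 1, and the call is too close in 141; this pair was itself counted.

Looking ahead to the next pair of this class, take the difference at ωB97M-V/def2-TZVP to be its value at B3LYP-D3(BJ)/def2-SVP: within 1.5 kcal/mol of that value eight times out of ten; in 929 of the 1,071 ranked pairs the lower member stays the same; for a single reaction energy the median shift is 1.1 kcal/mol, above the difference's 0.7 kcal/mol yet under two times that; the counts compare one setting with the other and give no verdict on either level.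

The rule, applied to this pair, misses by 0.8 kcal/mol, within the 1.5 kcal/mol allowed; at B3LYP-D3(BJ)/def2-SVP as at ωB97M-V/def2-TZVP, the lower reaction energy belongs to the ethoxy member.

How often such an estimate holds was counted on some computed cases of the class; for further cases it may hold less often.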